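In the reactant `C[CH-:1]/[NH+:6]=[N:9]\[C:5](N)(N)[C:3]#N` the carbanionic carbon C1 carries a methyl group and sits next to the formally positive nitrogen N6, which is drawn doubly bonded to N9. N9 in turn is attached to C5, a carbon that bears two amino groups and the cyano group whose carbon is C3. The product `C[CH:1]([C:3]#N)[NH:6][N:9]=[C:5](N)N` has the cyano group on C1. The step is therefore an internal transfer of the cyano group: C1-C3 forms, C5-C3 breaks, and the formal charges on C1 and N6 disappear.

From the structures alone, the forecaster reasoned that the two amino groups on C5 would support an emerging positive centre there, so that C5 should release the cyano carbon easily. It reasoned that the breaking bond would for this reason be further along than the forming bond at the saddle point. The forecaster pictured a much weakened breaking bond, and it expected the contact to the carbanion to be the longer of the two distances. The forecaster argued that a charge-separated reactant going to a neutral product, with the nucleophilic carbon close by, should keep the barrier low to moderate.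

The geometry of the saddle point comes before the energies. The optimised structure has lengths of 1.89 Å for C1-C3 and 1.67 Å for C5-C3 at the transition state. For the forming bond, the forecast of 2.25 Å for C1-C3 was 0.36 Å too long. The forecast of 2.00 Å for C5-C3 was 0.33 Å too long.

How far each bond has come is a matter of bond orders; by bond order is meant the Wiberg bond order in the IAO basis, by charge the IAO charge, at B3LYP-D3(BJ)/def2-SVP. The saddle point shows a C1-C3 bond order of 0.48 at the transition state and a C5-C3 bond order of 0.72. In terms of progress, C1-C3 stands at 47% of its change in bond order, while C5-C3 stands at 23% of its change in bond order. On the question of which bond is further along, the blind forecast that C5-C3 would be further along than C1-C3 at the transition state does not hold: at the transition state, C1-C3 is further along than C5-C3. Followed over the whole path, along the path C1-C3 changes before C5-C3, and the path has a single stage.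

The energies remain, and their convention is this: the level is M06-2X/def2-TZVP//B3LYP-D3(BJ)/def2-SVP in the gas phase and the energies are given in electronic energy, unless something else is named; a barrier is counted from the minimum at the reactant end of the path. The step ends with a -37.3 kcal/mol reaction energy in electronic energy between the minima at the two ends of the path at M06-2X/def2-TZVP//B3LYP-D3(BJ)/def2-SVP in the gas phase. The climb to the saddle point comes out as a 20.7 kcal/mol barrier in electronic energy above the minimum at the reactant end of the path at M06-2X/def2-TZVP//B3LYP-D3(BJ)/def2-SVP in the gas phase. Against this value, the blind forecast of 13.0 kcal/mol for the barrier in electronic energy above the minimum at the reactant end of the path at M06-2X/def2-TZVP//B3LYP-D3(BJ)/def2-SVP in the gas phase was 7.7 kcal/mol too low.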